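`c1cc(-c2ccoc2)[n:4][c:7]([N:8]=[N+:3]=[N-:9])c1>>c1cc(-c2ccoc2)[n:4]2[n:9][n:3][n:8][c:7]2c1`

`Brc1ccc[c:7]([N:8]=[N+:3]=[N-:9])[n:4]1>>Brc1ccc[c:7]2[n:8][n:3][n:9][n:4]12`

Each of the two reactions drawn here, read from left to right, is an azide-tetrazole ring closure.

A single group separates the two structures: the 3-furyl member carries a furan ring where the bromo member carries a bromine atom. The rest of the two drawings is the same. Each starting molecule is a pyridine ring with an azide group on C7, the ring carbon bonded to the ring nitrogen N4. The azide chain runs N8, N3, N9, with N8 bonded to C7 and N9 at the open end. In both reactions N4-N9 forms, joining the ring nitrogen to the end of the chain. No bond breaks as drawn, and C7-N8 gains double-bond character. The changed group stands on the other ring carbon bonded to N4, on the opposite side of N4 from C7. It therefore sits next to an atom that gains a bond, and no bond to the group itself forms or breaks. Each product has two fused rings: a six-membered ring and a five-membered tetrazole ring of four nitrogen atoms and one carbon. These two rings share the atoms N4 and C7, and the furan ring or the bromine atom stays in its place beside N4.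

The level B3LYP-D3(BJ)/def2-SVP and the gas phase apply to every barrier here; no structure is optimised anew for the other kind of energy: geometries and harmonic frequencies are those of B3LYP-D3(BJ)/def2-SVP; two barriers that lie 1.0 kcal/mol or less apart count as too close to call; the two barriers have the same kind of zero: the reactant at its lowest located minimum; the free energies are for 298.15 K, each molecule taken as an ideal gas at 1 atm.

In electronic energy the barrier is 19.6 kcal/mol for the 3-furyl member and 22.7 kcal/mol for the bromo member: the two lie 3.1 kcal/mol apart, and the 3-furyl member has the lower barrier.

The 3-furyl member's barrier stands at 20.1 kcal/mol and the bromo member's at 23.1 kcal/mol in free energy, a gap of 3.0 kcal/mol with the 3-furyl member as the lower.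

With the change of the kind of energy the 3-furyl member's barrier moves by +0.5 kcal/mol and the bromo member's by +0.4 kcal/mol; the gap, the bromo member's barrier less the 3-furyl member's, goes from +3.1 kcal/mol to +3.0 kcal/mol: a move of 0.1 kcal/mol.

Taking the counted pairs of the class together, 442 pairs of 386 reactions, barriers move by 0.3 kcal/mol in the median, gaps by 0.1 kcal/mol, each taken without its sign; in eight of ten pairs the gap moves by 0.3 kcal/mol at most; the order that is called in electronic energy, in 85 pairs, stands in free energy in 82, is turned round in none and is too close to call in 3; the count takes in this pair too.

If a further pair of this class is in question, carry the gap over from electronic energy to free energy unchanged and allow 0.3 kcal/mol, which covers eight cases of ten; a barrier by itself moves by 0.3 kcal/mol in the median, at least twice as far as a gap (0.1 kcal/mol); what is counted is what the change of the kind of energy does to a pair's gap, not the error of the harmonic treatment.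

The gap of this pair moves by 0.1 kcal/mol, which lies within the 0.3 kcal/mol that covers eight cases of ten; and the order stands: the lower barrier is the 3-furyl member's in electronic energy and in free energy.

How often such an estimate holds was counted on some computed cases of the class; for further cases it may hold less often.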